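What sits on the reacting atoms? The reaction as drawn is `C[C:7](=[O:1])/[C:4](c1cccnc1)=[C:5](/C)[CH3:3]>>C/[C:7]([OH:1])=[C:4](\c1cccnc1)[C:5](C)=[CH2:3]`. C7 carries a methyl group and the carbonyl oxygen O1. Its neighbour C4 carries a pyridine ring and is double-bonded to C5. C5 carries two methyl groups, and one of them is C3, which holds H3. Which bonds have to change? H3 must leave C3 for O1, so H3-C3 breaks and H3-O1 forms. In the drawn product, C3-C5 and C4-C7 have each risen to a double bond, while C5-C4 and C7-O1 have each dropped to a single bond. The step drawn here, read from left to right, is a [1,5] sigmatropic shift of hydrogen from a methyl group, cis to the carbonyl group, to the oxygen of an enone or enal, giving a dienol.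

The saddle point and the minima on both sides were optimised at B3LYP-D3(BJ)/def2-SVP, and every other level here is a single point on those structures. Two things have to be known. How high is the barrier to this transfer of hydrogen, and how far does that number differ from level to level? Before any energy can be trusted, its terms must be fixed: read every energy as electronic energy at B3LYP-D3(BJ)/def2-SVP in the gas phase unless the sentence names something else, and every barrier as measured from the reactant at its lowest located minimum.

What does a change of basis set alone do to the barrier? In electronic energy in the gas phase, the change from B3LYP-D3(BJ)/def2-SVP to B3LYP-D3(BJ)/def2-TZVP//B3LYP-D3(BJ)/def2-SVP raises the barrier, counted from the reactant at its lowest located minimum, by 1.2 kcal/mol. The next level has another functional as well as another basis set. In electronic energy in the gas phase, the change from B3LYP-D3(BJ)/def2-SVP to M06-2X/def2-TZVP//B3LYP-D3(BJ)/def2-SVP raises the barrier, counted from the reactant at its lowest located minimum, by 2.5 kcal/mol. Does every level shift the barrier the same way? In electronic energy in the gas phase, the change from B3LYP-D3(BJ)/def2-SVP to PBE0-D3(BJ)/def2-TZVP//B3LYP-D3(BJ)/def2-SVP lowers the barrier, counted from the reactant at its lowest located minimum, by 1.1 kcal/mol. Two levels remain, and they share one functional on two basis sets. With the basis set of the geometry, in electronic energy in the gas phase, the change from B3LYP-D3(BJ)/def2-SVP to ωB97X-D/def2-SVP//B3LYP-D3(BJ)/def2-SVP raises the barrier, counted from the reactant at its lowest located minimum, by 2.1 kcal/mol. With the other basis set, in electronic energy in the gas phase, the change from B3LYP-D3(BJ)/def2-SVP to ωB97X-D/def2-TZVP//B3LYP-D3(BJ)/def2-SVP raises the barrier, counted from the reactant at its lowest located minimum, by 3.1 kcal/mol.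

A shift is only a difference, so what are the barriers themselves? Taken in the same order, one set of structures, the saddle point and the minima on both sides as optimised at B3LYP-D3(BJ)/def2-SVP, gives a barrier in electronic energy above the reactant at its lowest located minimum in the gas phase of 26.9 kcal/mol at B3LYP-D3(BJ)/def2-SVP, 28.1 kcal/mol at B3LYP-D3(BJ)/def2-TZVP, 29.4 kcal/mol at M06-2X/def2-TZVP, 25.8 kcal/mol at PBE0-D3(BJ)/def2-TZVP, 29.0 kcal/mol at ωB97X-D/def2-SVP and 30.0 kcal/mol at ωB97X-D/def2-TZVP.

A sceptic still has to ask where the step ends: what separates the reactant `CC(=O)C(=C(C)C)c1cccnc1` from the product `C=C(C)/C(=C(/C)O)c1cccnc1`? The calculation arrives at a reaction energy between the reactant and the product, each at its lowest located minimum, in electronic energy at B3LYP-D3(BJ)/def2-SVP in the gas phase that comes to 9.5 kcal/mol. Next comes a reaction energy between the reactant and the product, each at its lowest located minimum, in electronic energy at B3LYP-D3(BJ)/def2-TZVP//B3LYP-D3(BJ)/def2-SVP in the gas phase that comes to 8.6 kcal/mol. After that stand a reaction energy between the reactant and the product, each at its lowest located minimum, in electronic energy at M06-2X/def2-TZVP//B3LYP-D3(BJ)/def2-SVP in the gas phase that comes to 6.5 kcal/mol and a reaction energy between the reactant and the product, each at its lowest located minimum, in electronic energy at PBE0-D3(BJ)/def2-TZVP//B3LYP-D3(BJ)/def2-SVP in the gas phase that comes to 7.7 kcal/mol. The remaining pair is a reaction energy between the reactant and the product, each at its lowest located minimum, in electronic energy at ωB97X-D/def2-SVP//B3LYP-D3(BJ)/def2-SVP in the gas phase that comes to 10.1 kcal/mol and a reaction energy between the reactant and the product, each at its lowest located minimum, in electronic energy at ωB97X-D/def2-TZVP//B3LYP-D3(BJ)/def2-SVP in the gas phase that comes to 9.3 kcal/mol.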